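The reactant `CCO/[C:1]([C:9](=[O:4])CC)=[C:6](\C)[O:2][C:3](C)=O` carries an ethoxy group on C1, and C1 is joined by a double bond to C6. C6 bears a methyl group and the oxygen O2, and O2 links it to C3, the carbonyl carbon of an acetyl group. The other neighbour of C1 is C9, a carbonyl carbon with an ethyl group and the oxygen O4. The acetyl group therefore stands on one oxygen, and a second oxygen lies within the same chain of atoms. In the product `CCO/[C:1]([C:6](C)=[O:2])=[C:9](\CC)[O:4][C:3](C)=O` the acetyl group has moved: O4-C3 forms and O2-C3 breaks. In the same step C9-C1 rises to a double bond and C6-O2 rises to a double bond, and O4-C9 drops to a single bond and C1-C6 drops to a single bond. The ethoxy group stays on C1 throughout.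

How high is the saddle point between these two structures? Which kind of energy does that height refer to, and from which point is it counted?

To fix the terms, the level is ωB97M-V/def2-TZVP//B3LYP-D3(BJ)/def2-SVP in the gas phase and the energies are given in electronic energy, unless something else is named; a barrier is counted from the reactant at its lowest located minimum. On that footing the calculation arrives at a 16.4 kcal/mol barrier in electronic energy above the reactant at its lowest located minimum at ωB97M-V/def2-TZVP//B3LYP-D3(BJ)/def2-SVP in the gas phase.

The zero-point energy is the next term to consider. With it included, the saddle point carries a 16.4 kcal/mol barrier in electronic energy with zero-point energy above the reactant at its lowest located minimum at ωB97M-V/def2-TZVP//B3LYP-D3(BJ)/def2-SVP in the gas phase. Going from electronic energy to electronic energy with zero-point energy at B3LYP-D3(BJ)/def2-SVP in the gas phase moves the barrier, counted from the reactant at its lowest located minimum, by 0.0 kcal/mol, which counts as about the same.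

The enthalpy of activation is the difference in enthalpy between the transition state and the reactant. For this step the calculation has a 15.7 kcal/mol barrier in enthalpy above the reactant at its lowest located minimum at ωB97M-V/def2-TZVP//B3LYP-D3(BJ)/def2-SVP in the gas phase. Going from electronic energy to enthalpy at B3LYP-D3(BJ)/def2-SVP in the gas phase moves the barrier, counted from the reactant at its lowest located minimum, by 0.8 kcal/mol, which counts as about the same.

Next in line is an 18.4 kcal/mol barrier in free energy (harmonic, 1 atm) above the reactant at its lowest located minimum at ωB97M-V/def2-TZVP//B3LYP-D3(BJ)/def2-SVP in the gas phase. Going from electronic energy to free energy (harmonic, 1 atm) at B3LYP-D3(BJ)/def2-SVP in the gas phase raises the barrier, counted from the reactant at its lowest located minimum, by 2.0 kcal/mol. The treatment of the low modes enters after that, and the saddle point then has a 17.6 kcal/mol barrier in free energy (low modes after Grimme, 1 atm) above the reactant at its lowest located minimum at ωB97M-V/def2-TZVP//B3LYP-D3(BJ)/def2-SVP in the gas phase. Going from electronic energy to free energy (low modes after Grimme, 1 atm) at B3LYP-D3(BJ)/def2-SVP in the gas phase raises the barrier, counted from the reactant at its lowest located minimum, by 1.2 kcal/mol.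

The standard state remains. The harmonic treatment gives an 18.4 kcal/mol barrier in free energy (harmonic, 1 M) above the reactant at its lowest located minimum at ωB97M-V/def2-TZVP//B3LYP-D3(BJ)/def2-SVP in the gas phase, and the treatment of the low modes gives a 17.6 kcal/mol barrier in free energy (low modes after Grimme, 1 M) above the reactant at its lowest located minimum at ωB97M-V/def2-TZVP//B3LYP-D3(BJ)/def2-SVP in the gas phase.

All of these barriers start from the reactant at its lowest located minimum. The path has a starting point of its own, the minimum at its reactant end. Counted from there, the same saddle point has a 15.5 kcal/mol barrier in electronic energy above the minimum at the reactant end of the path at ωB97M-V/def2-TZVP//B3LYP-D3(BJ)/def2-SVP in the gas phase.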